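`C=C/[CH:7]=[N+:2](/C)[O-:5].N#CC[C:1]#[CH:8]>>C=C[C@H:7]1[N:2](C)[O:5][C:1](CC#N)=[CH:8]1`

`CC/[CH:7]=[N+:2](/C)[O-:5].N#CC[C:1]#[CH:8]>>CC[C@@H:7]1[N:2](C)[O:5][C:1](CC#N)=[CH:8]1`

The two reactions shown share their class: either one, taken from left to right as drawn, is a 1,3-dipolar cycloaddition of a nitrone to an alkyne.

One group separates the two reactions: C7 carries a vinyl group in the vinyl member and an ethyl group in the ethyl member. On the left-hand side of each reaction stand two separate molecules. One is the nitrone, in which C7 is double-bonded to N2, N2 bears a methyl group and a formal positive charge, and O5 bears a formal negative charge. The other is the alkyne, with a triple bond between C1 and the terminal carbon C8 and a cyanomethyl group on C1. On the right-hand side of each reaction stands one molecule, a five-membered ring of C7, C8, C1, O5 and N2 with no formal charges. Two bonds are new there: C7-C8 forms, joining the nitrone carbon to the terminal alkyne carbon, and O5-C1 forms, joining the oxygen to the alkyne carbon that bears the cyanomethyl group. C7-N2 drops to a single bond. C8-C1, triple on the left-hand side, is a double bond on the right-hand side. The changed group stands on an atom whose bonds change: on C7, which on the left-hand side is the nitrone carbon and on the right-hand side the ring carbon between N2 and C8.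

Lower means more negative or less positive, and a lower member is named only where the two differ by more than 1.0 kcal/mol; reactants and products keep the structures optimised at B3LYP-D3(BJ)/def2-SVP, at whichever level their energy is computed; the four reaction energies are electronic energies, computed for the gas phase; right-hand side less left-hand side, taken between the separate, relaxed molecules of the two sides: that is either member's reaction energy.

The vinyl member's reaction energy at B3LYP/def2-SVP amounts to -40.2 kcal/mol, the ethyl member's to -46.7 kcal/mol, so that the ethyl member lies 6.5 kcal/mol lower.

Taken at B3LYP-D3(BJ)/def2-SVP, the reaction energy is -46.3 kcal/mol in the vinyl member's case and -53.0 kcal/mol in the ethyl member's; the difference comes to 6.7 kcal/mol, and the lower value belongs to the ethyl member.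

Run the ethyl member's reaction forwards and the vinyl member's backwards, on paper: the energy of that exchange is the ethyl member's reaction energy less the vinyl member's.

Between B3LYP/def2-SVP and B3LYP-D3(BJ)/def2-SVP the shifts in reaction energy are -6.1 kcal/mol for the vinyl member, -6.3 kcal/mol for the ethyl member; with its sign, the difference is -6.5 kcal/mol before and -6.7 kcal/mol after the change, 0.2 kcal/mol apart.

For 301 pairs from 307 reactions of the class, the median sizes are 6.6 kcal/mol for the shift of a reaction energy and 0.6 kcal/mol for the change of a difference; in eight pairs out of ten the change stays at 1.3 kcal/mol or less; 211 pairs can be ranked at B3LYP/def2-SVP, and at B3LYP-D3(BJ)/def2-SVP the ranking is unchanged in 178, reversed in none and lost, as too close, in 33; this pair was itself counted.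

Given a further pair from this class, carry the difference at B3LYP/def2-SVP over unchanged; eight times out of ten the difference at B3LYP-D3(BJ)/def2-SVP lies within 1.3 kcal/mol of that; the lower member stays the lower in 178 of 211 pairs that can be ranked; the 0.6 kcal/mol of a difference compares with 6.6 kcal/mol for a reaction energy on its own: at least double; the counts compare one setting with the other and give no verdict on either level.

The rule, applied to this pair, misses by 0.2 kcal/mol, within the 1.3 kcal/mol allowed; the ranking is the same both times: the ethyl member lies lower at B3LYP/def2-SVP and at B3LYP-D3(BJ)/def2-SVP.

How often such an estimate holds was counted on some computed cases of the class; for further cases it may hold less often.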